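Bonds to deal with in `COc1ccc(/C=C2\CC[N:5](CCCN(CC)CC)C2)cc1.[Br:6][CH2:8]C=C>>C=C[CH2:8][N@+:5]1(CCCN(CC)CC)CC/C(=C\c2ccc(OC)cc2)C1.[Br-:6]`: N5-C8 forms, C8-Br6 breaks. As drawn, the step is a halide displacement at carbon by a tertiary amine.

Now, what sits on the reacting atoms? The substrate holds a five-membered ring with one nitrogen in it, and one ring carbon carries an exocyclic double bond to a carbon bearing a methoxyphenyl group. That ring nitrogen is N5. Besides its two ring carbons, N5 carries a three-carbon chain ending in a diethylamino group. C8 is the methylene carbon of the allyl bromide, bonded to Br6 and to the vinyl group.

Note for later: GFN2-xTB provided both the charges and the Wiberg bond orders. In the product N5 bears four carbons and a formal positive charge, and Br6 stands alone as bromide.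

Open questions. How stretched is C8-Br6 at the transition state, and how close are N5 and C8 there? How far has each bond changed? Which partner gives electrons? How high is the barrier?

Lengths, beginning on the reactant side: the allyl bromide has a C8-Br6 separation of 1.96 Å at the reactant end. The saddle point shows 2.01 Å for N5-C8 and 2.51 Å for C8-Br6 at the transition state. On the product side, the new bond has N5-C8 at 1.51 Å in the path's last minimum.

How far has each bond changed? The saddle point has a bond order of 0.33 for N5-C8 in the transition structure, beside a bond order of 0.48 for C8-Br6.

And the electrons? In the calculation, the substrate has given up charge at the saddle point, and the allyl bromide has taken up charge at the transition state.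

Last question, the height. For energies, the zero is the separate molecules, with gas-phase free energy (low modes after Grimme, 298 K, 1 atm), except where stated. A neural network potential named OrbMol v2 gave both energies and geometries. For this step the computation gives a barrier of 31.8 kcal/mol. A single initial conformer underlies the barrier. The potential was built to copy ωB97M-V with def2-TZVPD.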